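Start at the reactant end of the path, with the two molecules as drawn and every bond in its place. The reaction to follow is `CC/[N+:2](=[N:7]\C)[CH2-:3].[H]/N=[CH:9]/N>>[H]/N=[C:9](/N)[N:7](C)[N:2](CC)[CH3:3]`.

One molecule is `[CH2-:3]/[N+:2](CC)=[N:7]/C`. Its core is three atoms in a row: C3, a methylene end with the formal negative charge; N2, with the formal positive charge and an ethyl group; and N7, with a methyl group and a double bond to N2. The other molecule is `[H]/N=[CH:9]/N`. Its carbon, C9, holds H9, an amino group and a nitrogen with a hydrogen of its own, drawn with a double bond to C9.

The product side is `[H]/N=[C:9](/N)[N:7](C)[N:2]([CH3:3])CC`. Go through it atom by atom. C3 now carries the former H9 and has become a methyl group on N2. C9 holds N7 where H9 used to be, so it stands with three nitrogens around it. N7 and N2 keep their methyl and ethyl groups and stay bonded to each other. The formal charges are gone from the drawing.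

That gives the list of jobs for this step. C3-H9 is a new bond and N7-C9 is a new bond, so two bonds form. C9-H9 breaks. N7-N2 drops to a single bond. The carbon that gives up H9 is the carbon that takes on N7, and H9 ends up at the other end of the row of three atoms. At the transition state the reacting atoms form a ring of five atoms: C3, H9, C9, N7 and N2.

Three things are open. How high is the barrier for this exchange? Where along the path does the transition state lie? And do the bonds change together, or one after the other?

Numbers are needed now, and they come with two conventions. What follows is electronic energy at B3LYP-D3(BJ)/def2-SVP in the gas phase wherever nothing else is named, with each barrier counted from the complex of the two partners. Likewise, by bond order is meant the Wiberg bond order in the IAO basis, by charge the IAO charge.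

The distances to watch are the two around H9 and the one between N7 and C9. At 25% of the stretch of the path in which the bonds change the electronic energy at B3LYP-D3(BJ)/def2-SVP in the gas phase is 25.8 kcal/mol above the complex of the two partners, with C3-H9 at 1.72 Å (bond order 0.14), N7-C9 at 2.20 Å (0.18), C9-H9 at 1.14 Å (0.79).

Next, look for the top of the climb. In the calculation, the transition state lies at 40% of the stretch of the path in which the bonds change. The step has a barrier of 33.5 kcal/mol in electronic energy above the complex of the two partners at B3LYP-D3(BJ)/def2-SVP in the gas phase. Beside it stands a barrier of 36.6 kcal/mol in electronic energy above the complex of the two partners at ωB97M-V/def2-TZVP//B3LYP-D3(BJ)/def2-SVP in the gas phase.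

How does that spot read against the bonds themselves? Judged by how far the bond changes have come, the transition state is central.

That leaves the question of sequence, for the three bonds we have been watching. Along the path the bonds change in one stage. Bond by bond, C3-H9 reaches half of its change at 41% of the stretch of the path in which the bonds change, C9-H9 reaches half of its change at 41% of that stretch, and N7-C9 reaches half of its change at 49% of that stretch.

Past the top, go back to the same three distances and check H9 on both sides, then the gap between N7 and C9. At 75% of the stretch of the path in which the bonds change the electronic energy at B3LYP-D3(BJ)/def2-SVP in the gas phase is 1.9 kcal/mol above the complex of the two partners, with C3-H9 at 1.12 Å (bond order 0.91), N7-C9 at 1.80 Å (0.75), C9-H9 at 2.12 Å (0.03).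

At 75% of that stretch the path is not yet at its end: the energy there lies 38.6 kcal/mol above the minimum at the product end of the path. The step as a whole has a reaction energy of -36.7 kcal/mol in electronic energy between the minima at the two ends of the path at B3LYP-D3(BJ)/def2-SVP in the gas phase.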